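`c1cc([C:2]#[N+:8][S-:6])ccc1C1CC1.Cl[C:9]#[CH:1]`

Two bonds have to be made, C2-C9 and S6-C1, in the reaction `c1cc([C:2]#[N+:8][S-:6])ccc1C1CC1.Cl[C:9]#[CH:1]>>Cl[c:9]1[c:2](-c2ccc(C3CC3)cc2)[n:8][s:6][cH:1]1`. None has to be broken outright: C2-N8 and C9-C1 are drawn as triple bonds on the left and stand as bonds inside a ring on the right. Read the left side atom by atom and trust nothing that is left undrawn. C2 carries a benzene ring, and that ring bears a cyclopropyl group para to C2. N8 sits between C2 and S6, with the formal positive charge on N8 and the formal negative charge on S6. In the second molecule, C9 carries the chlorine and C1 carries the hydrogen. On the right, C2 is bonded to N8 and C9, S6 is bonded to N8 and C1, and C1 is bonded to C9. The new ring of the product has five atoms. The chlorine stays on C9, and the benzene ring with its cyclopropyl group stays on C2. As drawn, from left to right, this step is a 1,3-dipolar cycloaddition of a nitrile sulfide to an alkyne.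

A drawing fixes two ends of a path and leaves the stretch between them open to question. Terms come ahead of answers. In what comes, by bond order is meant the Wiberg bond order in the IAO basis, by charge the IAO charge. Likewise, energies are given in electronic energy at B3LYP-D3(BJ)/def2-SVP in the gas phase, unless something else is named, and a barrier is counted from the complex of the two partners.

Where does the transition state lie? The transition state lies at 23% of the stretch of the path in which the bonds change. Is that transition state early or late, judged by its bonds? Judged by how far the bond changes have come, the transition state is early. How far apart are C2 and C9 there, and S6 and C1? At 23% of the stretch of the path in which the bonds change the electronic energy at B3LYP-D3(BJ)/def2-SVP in the gas phase is 15.8 kcal/mol above the complex of the two partners, with C2-C9 at 2.38 Å (bond order 0.21), S6-C1 at 2.66 Å (0.26). How high is the barrier, at each of two levels? The calculation gives a 15.8 kcal/mol barrier in electronic energy above the complex of the two partners at B3LYP-D3(BJ)/def2-SVP in the gas phase. Beside it stands an 18.2 kcal/mol barrier in electronic energy above the complex of the two partners at ωB97M-V/def2-TZVP//B3LYP-D3(BJ)/def2-SVP in the gas phase.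

Along the path the bonds change in one stage. What distances do C2-C9 and S6-C1 reach beyond the transition state, and what has the energy done by then? At 73% of the stretch of the path in which the bonds change the electronic energy at B3LYP-D3(BJ)/def2-SVP in the gas phase is 34.0 kcal/mol below the complex of the two partners, with C2-C9 at 1.61 Å (bond order 0.99), S6-C1 at 2.21 Å (0.90). Take care: the point at 73% of that stretch is not the path's end: its energy stands 41.8 kcal/mol above the minimum at the product end of the path. The calculation finds a reaction energy in electronic energy between the minima at the two ends of the path at B3LYP-D3(BJ)/def2-SVP in the gas phase that comes to -75.8 kcal/mol. B3LYP-D3(BJ)/def2-SVP puts this step's reaction energy too high: on the same geometries ωB97M-V/def2-TZVP gives -83.9 kcal/mol.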